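Look at the starting structure `C[C:4](/C=C/N)=[O+:1]/[O-:6]` with me and read off what sits around the reacting atoms. C4 carries a methyl group on one side and a vinyl chain ending in an amino group on the other. C4 is drawn with a double bond to O1, which bears a formal positive charge, and O1 is bonded to O6, which bears a formal negative charge. Now look at the product `C[C:4]1(/C=C/N)[O:6][O:1]1`. What has happened? O6 is now bonded to C4, so a three-membered ring of one carbon and two oxygens has closed, and both formal charges are gone. The bond C4-O6 forms. The bond C4-O1 drops to a single bond. The methyl group and the aminovinyl chain stay on C4 throughout, unchanged as drawn.

So you have one step and one new bond. How high is the barrier, and how does its value depend on the level at which you ask? A convention comes before any value: energies are given in electronic energy at B3LYP-D3(BJ)/def2-SVP in the gas phase, unless something else is named, and a barrier is counted from the minimum at the reactant end of the path. The saddle point and the minima on both sides were optimised at B3LYP-D3(BJ)/def2-SVP, and every other level here is a single point on those structures.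

What does the geometry's own level say? For the ring closure it gives a 25.9 kcal/mol barrier in electronic energy above the minimum at the reactant end of the path at B3LYP-D3(BJ)/def2-SVP in the gas phase. The energy change of the step comes out as a reaction energy of -5.2 kcal/mol in electronic energy between the minima at the two ends of the path at B3LYP-D3(BJ)/def2-SVP in the gas phase.

Next, take the level with the same name minus the dispersion term. Here the calculation finds a 26.0 kcal/mol barrier in electronic energy above the minimum at the reactant end of the path at B3LYP/def2-SVP//B3LYP-D3(BJ)/def2-SVP in the gas phase, along with a reaction energy of -5.5 kcal/mol in electronic energy between the minima at the two ends of the path at B3LYP/def2-SVP//B3LYP-D3(BJ)/def2-SVP in the gas phase. As for the shift, going from B3LYP-D3(BJ)/def2-SVP to B3LYP/def2-SVP//B3LYP-D3(BJ)/def2-SVP, in electronic energy in the gas phase, moves the barrier, counted from the minimum at the reactant end of the path, by 0.1 kcal/mol, which counts as about the same.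

Now the third level. On the same structures you get a 23.4 kcal/mol barrier in electronic energy above the minimum at the reactant end of the path at ωB97M-V/def2-TZVP//B3LYP-D3(BJ)/def2-SVP in the gas phase. The step itself has a reaction energy of -11.6 kcal/mol in electronic energy between the minima at the two ends of the path at ωB97M-V/def2-TZVP//B3LYP-D3(BJ)/def2-SVP in the gas phase. And the shift of the barrier? Going from B3LYP-D3(BJ)/def2-SVP to ωB97M-V/def2-TZVP//B3LYP-D3(BJ)/def2-SVP, in electronic energy in the gas phase, lowers the barrier, counted from the minimum at the reactant end of the path, by 2.5 kcal/mol.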